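The step as drawn is `COC(=O)[N-:8][N+:6](C)=[CH2:5].CO/[CH:7]=[CH:4]/C>>COC(=O)[N:8]1[N:6](C)[CH2:5][C@H:7](OC)[C@H:4]1C`. On the left, `COC(=O)[N-:8][N+:6](C)=[CH2:5]` carries a methoxycarbonyl group on N8, which bears the negative formal charge. Its neighbour N6 bears the positive formal charge and a methyl group, and C5 is a methylene end joined to N6 by a double bond. In `CO/[CH:7]=[CH:4]/C`, a methoxy group sits on C7 and a methyl group on C4, the two carbons of the double bond. As drawn, from left to right, this step is a 1,3-dipolar cycloaddition of an azomethine imine to an alkene.

Two bonds form, C5-C7 and N8-C4. C5-N6 and C7-C4 each drop to a single bond. The product `COC(=O)N1[C@H](C)[C@@H](OC)CN1C` holds a five-membered ring.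

The saddle point, of exo shape, and the minima on both sides were optimised at B3LYP-D3(BJ)/def2-SVP; B3LYP/6-31G(d) and PBE0-D3(BJ)/def2-SVP enter as single points on those geometries. Endo and exo go by the alkene's methyl group here, and not by its ether group. What barrier does the step have at the level of its geometry? What do the two single points give on those structures, and how far does each stand from that first value?

Here, energies are given in electronic energy at B3LYP-D3(BJ)/def2-SVP in the gas phase and a barrier is counted from the separated molecules, unless something else is named. On the optimised structures, the calculation has a barrier of 3.3 kcal/mol above the separated molecules, in electronic energy at B3LYP-D3(BJ)/def2-SVP in the gas phase. The same saddle point carries a barrier of 13.2 kcal/mol above the separated molecules, in electronic energy at B3LYP/6-31G(d)//B3LYP-D3(BJ)/def2-SVP in the gas phase. A further single point yields a barrier of 2.6 kcal/mol above the separated molecules, in electronic energy at PBE0-D3(BJ)/def2-SVP//B3LYP-D3(BJ)/def2-SVP in the gas phase.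

Now the far end of the path, the product set against the two reactants. The step carries a reaction energy of -47.1 kcal/mol between the separate, relaxed molecules of the two sides, in electronic energy at B3LYP-D3(BJ)/def2-SVP in the gas phase. The first single point returns a reaction energy of -38.0 kcal/mol between the separate, relaxed molecules of the two sides, in electronic energy at B3LYP/6-31G(d)//B3LYP-D3(BJ)/def2-SVP in the gas phase. The second returns a reaction energy of -55.6 kcal/mol between the separate, relaxed molecules of the two sides, in electronic energy at PBE0-D3(BJ)/def2-SVP//B3LYP-D3(BJ)/def2-SVP in the gas phase.

How far does each barrier stand from the value at the geometry's own level? For the first of the two single points, going from B3LYP-D3(BJ)/def2-SVP to B3LYP/6-31G(d)//B3LYP-D3(BJ)/def2-SVP, in electronic energy in the gas phase, raises the barrier, counted from the separated molecules, by 9.9 kcal/mol. For the second, going from B3LYP-D3(BJ)/def2-SVP to PBE0-D3(BJ)/def2-SVP//B3LYP-D3(BJ)/def2-SVP, in electronic energy in the gas phase, moves the barrier, counted from the separated molecules, by 0.7 kcal/mol: the two values count as about the same.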